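At the sight of the two structures, the forecaster reasoned that the three ring nitrogens would drain electron density from the ring carbons.

The reaction as drawn is `[cH:5]1[cH:10][n:1][n:4][cH:6][n:3]1.C[Se][CH:7]=[CH2:8]>>C[Se][C@H:7]1[C@H:10]2[CH:5]=[N:3][C@H:6]([N:4]=[N:1]2)[CH2:8]1`. As drawn, from left to right, this step is a Diels-Alder reaction of an azine with an alkene. Partner A is `[cH:5]1[cH:10][n:1][n:4][cH:6][n:3]1`, which bears N1, N3, N4, C5, C6 and C10, and partner B is `[CH2:8]=[CH:7][Se]C`, which bears C7 and C8.

What can be read off the drawing? Two bonds form, C10-C7 and C6-C8, and each joins a ring carbon of partner A to an alkene carbon of partner B. C7 is the carbon that carries the selenium, and C8 is the methylene end. C10 stands between C5 and N1, while C6 stands between N3 and N4. In the drawn product C7-C8 drops to a single bond, while N1-N4 and C5-N3 each rise to a double bond. The ring bonds C10-N1, N4-C6, C5-C10 and C6-N3 are drawn there as single bonds. The six ring atoms stay joined, and C7 and C8 make a bridge between C10 and C6.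

How close should the carbons come at the transition state? The forecaster mistook C6, because it stands between two nitrogens, for the most electrophilic ring site, which in this azine is C5. It reasoned that the selenium lone pair would push density onto C8. The forecaster concluded that the C6-C8 interaction would dominate the transition state. The C6-C8 distance should then be fairly short, and the C10-C7 distance should remain long.

How high should the climb be? The forecaster judged selenium to be a softer and weaker lone-pair donor than an alkoxy group. It assumed that the unsubstituted ring would offer no extra activation, and it expected the activation to be moderate.

Where on the path should the transition state lie? The forecaster expected it to be early because the forming bonds would still be long and the reaction would be strongly exothermic.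

Now the calculation, beginning with the frontier orbitals. Partner B brings the HOMO of partner B at -5.7 eV at B3LYP-D3(BJ)/def2-SVP and the LUMO of partner B at 0.2 eV at B3LYP-D3(BJ)/def2-SVP. Partner A brings the HOMO of partner A at -6.6 eV at B3LYP-D3(BJ)/def2-SVP and the LUMO of partner A at -2.3 eV at B3LYP-D3(BJ)/def2-SVP. The gap from the HOMO of partner A to the LUMO of partner B at B3LYP-D3(BJ)/def2-SVP, 6.9 eV, is larger than the gap from the HOMO of partner B to the LUMO of partner A at B3LYP-D3(BJ)/def2-SVP, 3.4 eV.

Next comes the pass between the two ends. The computed structure there has a single imaginary frequency of 541i cm-1, and the path has a single stage. The mode behind that frequency stretches both carbon-carbon contacts. Of the stretching of the two forming bonds in the imaginary mode, C10-C7 makes up 34%, and of the stretching of the two forming bonds in the imaginary mode, C6-C8 makes up 66%.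

What are the distances themselves? The optimised structure has a C10-C7 distance of 2.25 Å at the transition state. The forecast of 2.75 Å for C10-C7 was 0.50 Å too long. The other new bond stands at a C6-C8 distance of 2.00 Å. The forecast of 2.10 Å for C6-C8 was 0.10 Å too long, which counts as a hit. From these contacts the path goes on to a C10-C7 distance of 1.56 Å at the product end of the path and a C6-C8 distance of 1.55 Å.

How far have the bonds changed by that point? By bond order is meant the Wiberg bond order in the IAO basis, by charge the IAO charge. The two new bonds appear as C10-C7 with a bond order of 0.34 at the transition state and C6-C8 with a bond order of 0.48. Among the bonds that were already there, the calculation has N1-N4 with a bond order of 1.62, C5-N3 with a bond order of 1.63 and C7-C8 with a bond order of 1.44. C10-C7 has covered 36% of the way to its product bond order, and C6-C8 has covered 50% of the way to its product bond order. On average the two forming bonds stand at 43% of their change in bond order, with a synchronicity of 0.83 at the transition state. The blind forecast that the transition state would be early does not hold: this is a central transition state.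

Does charge pass between the two molecules on the way? Partner B has given up 0.13 e of charge at the transition state, and partner A has taken up 0.13 e of charge at the transition state.

That leaves the energy. Barriers are counted from the complex of the two partners; unless something else is named they are given in electronic energy, in the gas phase, at B3LYP-D3(BJ)/def2-SVP. Over the whole step the calculation gives a reaction energy of -7.0 kcal/mol in electronic energy between the minima at the two ends of the path at B3LYP-D3(BJ)/def2-SVP in the gas phase. For the climb, one functional yields a 25.8 kcal/mol barrier in electronic energy above the complex of the two partners at B3LYP/6-31G(d)//B3LYP-D3(BJ)/def2-SVP in the gas phase. Another yields a 25.4 kcal/mol barrier in electronic energy above the complex of the two partners at M06-2X/def2-TZVP//B3LYP-D3(BJ)/def2-SVP in the gas phase. A third yields a 26.3 kcal/mol barrier in electronic energy above the complex of the two partners at ωB97X-D/def2-SVP//B3LYP-D3(BJ)/def2-SVP in the gas phase. The level of the optimised structures yields a 23.9 kcal/mol barrier in electronic energy above the complex of the two partners at B3LYP-D3(BJ)/def2-SVP in the gas phase. The blind forecast of 18.0 kcal/mol for the barrier in electronic energy above the complex of the two partners at B3LYP-D3(BJ)/def2-SVP in the gas phase was 5.9 kcal/mol too low. B3LYP-D3(BJ)/def2-SVP puts this step's reaction energy too high: on the same geometries ωB97M-V/def2-TZVP gives -12.8 kcal/mol.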